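In `COC(OC)[C:5](=[CH2:7])[CH2:9][N+:3](C)(C)[O-:4]>>COC(OC)[C:5]([CH2:7][O:4][N:3](C)C)=[CH2:9]`, a dimethoxymethyl group sits on C5, the inner carbon of the alkene, whose outer end is the unsubstituted methylene C7. As drawn, from left to right, this step is a [2,3]-Meisenheimer rearrangement of an allylic amine oxide. C5 also bears the methylene C9, which links it to N3. N3 carries a formal positive charge, two methyl groups and O4, and O4 carries the formal negative charge. The atoms O4, N3, C9, C5 and C7 form an open chain of five, and its ends, O4 and C7, are unbonded in the reactant. The C9-N3 bond breaks, and the new C7-O4 bond forms in the same step. C5-C9 rises to a double bond, and C7-C5 drops to a single bond. The product bears no formal charges: O4 now links C7 to N3, N3 is a neutral amine nitrogen, and C9 is the terminal methylene of the new alkene on C5. On geometries from B3LYP-D3(BJ)/def2-SVP throughout: electronic energies in the gas phase, with barriers from the reactant at its lowest located minimum. 12.4 kcal/mol at B3LYP-D3(BJ)/def2-SVP, 15.5 kcal/mol at B3LYP-D3(BJ)/def2-TZVP: this step's barrier moves by +3.1 kcal/mol between the two. For that change the class's median is +2.4 kcal/mol over 33 steps computed alike; eight of ten lie between +1.1 kcal/mol and +3.2 kcal/mol; this step lies inside that span. What carries over to a next step computed alike is the barrier at B3LYP-D3(BJ)/def2-SVP plus the class's median, with an allowance of 1.3 kcal/mol, as an estimate of the barrier at B3LYP-D3(BJ)/def2-TZVP: eight of ten or more of the counted steps lay inside. This step's own barriers, 12.4 kcal/mol at B3LYP-D3(BJ)/def2-SVP and 15.5 kcal/mol at B3LYP-D3(BJ)/def2-TZVP, differ by 3.1 kcal/mol; adding the median gives 14.8 kcal/mol and leaves 0.7 kcal/mol: within the allowance. This step belongs to the 33 steps counted. On the same geometries the more reliable ωB97M-V/def2-TZVP gives this step a barrier of 23.5 kcal/mol.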